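`C[NH:2][C@@H:4](N)[NH:1][C:3]#N`

The bonds of this step change within a ring of four atoms at the saddle point: N1, C3, N2 and C4. In the reactant `C[NH:2][C@@H:4](N)[NH:1][C:3]#N`, the carbon C4 carries three nitrogen substituents: the methylamino nitrogen N2, a free amino group, and N1, which in turn holds the cyano carbon C3. The products are `[H]/[N:1]=[CH:4]/N` and `C[NH:2][C:3]#N`. Reading the two sides against each other gives the changes. The cyano group leaves N1 and arrives on N2, so N1-C3 breaks and N2-C3 forms. The methylamino nitrogen then departs from the central carbon, so C4-N2 breaks. What remains of the skeleton keeps N1 on C4, and C4-N1 rises to a double bond in the drawn product. Each nitrogen keeps its own hydrogen throughout; the migrating group is the cyano group alone. The whole reaction reads `C[NH:2][C@@H:4](N)[NH:1][C:3]#N>>[H]/[N:1]=[CH:4]/N.C[NH:2][C:3]#N`.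

The saddle point and the minima on both sides of it were optimised at B3LYP-D3(BJ)/def2-SVP in the gas phase. The other levels enter as single points on those structures. Two questions are open. How high is the barrier of such a four-atom exchange? And by how much does the number differ when the level is exchanged while the structures stay as they are?

An energy needs its convention: what follows is electronic energy at B3LYP-D3(BJ)/def2-SVP in the gas phase wherever nothing else is named, with each barrier counted from the minimum at the reactant end of the path.

The shifts come before the barriers, taken from the geometry's own level. With the dispersion term left away, the calculation finds that, in electronic energy in the gas phase, the change from B3LYP-D3(BJ)/def2-SVP to B3LYP/def2-SVP//B3LYP-D3(BJ)/def2-SVP moves the barrier, counted from the minimum at the reactant end of the path, by 0.3 kcal/mol, which counts as about the same. For the remaining level, in electronic energy in the gas phase, the change from B3LYP-D3(BJ)/def2-SVP to ωB97M-V/def2-TZVP//B3LYP-D3(BJ)/def2-SVP raises the barrier, counted from the minimum at the reactant end of the path, by 4.5 kcal/mol.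

Next the barriers themselves, in the same order of levels. The geometry's own level yields a barrier in electronic energy above the minimum at the reactant end of the path at B3LYP-D3(BJ)/def2-SVP in the gas phase that comes to 57.5 kcal/mol. The single point with the dispersion term left away has a barrier in electronic energy above the minimum at the reactant end of the path at B3LYP/def2-SVP//B3LYP-D3(BJ)/def2-SVP in the gas phase that comes to 57.8 kcal/mol. The third level returns a barrier in electronic energy above the minimum at the reactant end of the path at ωB97M-V/def2-TZVP//B3LYP-D3(BJ)/def2-SVP in the gas phase that comes to 62.0 kcal/mol.

The reaction energies belong to a separate question: where do the two products lie relative to the reactant? The optimised minima are separated by a reaction energy of 3.5 kcal/mol in electronic energy between the minima at the two ends of the path at B3LYP-D3(BJ)/def2-SVP in the gas phase. The second level assigns a reaction energy of 1.5 kcal/mol in electronic energy between the minima at the two ends of the path at B3LYP/def2-SVP//B3LYP-D3(BJ)/def2-SVP in the gas phase. The third level completes the set with a reaction energy of 4.9 kcal/mol in electronic energy between the minima at the two ends of the path at ωB97M-V/def2-TZVP//B3LYP-D3(BJ)/def2-SVP in the gas phase.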